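Which bonds have to be made and broken to take this reaction from left to right: `COC(=O)[C:8]1=[CH:4][C@@H:5]2[C@@](C)(OC)C[C@H:7]1[O:9][C:3]2=O>>COC(=O)[C:8]1=[CH:7]C[C@](C)(OC)[CH:5]=[CH:4]1.O=[C:3]=[O:9]`?

As drawn, from left to right, this step is a retro-Diels-Alder loss of carbon dioxide from the bicyclic adduct of a 2-pyrone and an alkene.

Two bonds break, C5-C3 and C7-O9, and no new bond forms between atoms that were apart. Among the atoms that stay joined, O9-C3 rises to a double bond, C5-C4 rises to a double bond, C8-C7 rises to a double bond, and C4-C8 drops to a single bond. The reactant is a bridged lactone. Its six-membered carbon ring runs from C8 to C4, C5, a carbon bearing a methyl and a methoxy group, a methylene carbon and C7, and C7 closes the ring on C8. The lactone bridge spans C5 and C7: C3, which carries a carbonyl oxygen, is bonded to C5 and to O9, and O9 is bonded to C7. C8 carries the methyl ester group, while C4, C5 and C7 carry one hydrogen each. C3, O9 and the carbonyl oxygen leave as carbon dioxide. The other product is a six-membered carbon ring, a conjugated diene whose double bonds C8-C7 and C5-C4 are joined through C4-C8.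

As its zero a barrier has the reactant at its lowest located minimum; nothing was optimised in a solvent model: the gas-phase geometries are kept, and the energy in such a model is computed on them as they are; the level is B3LYP-D3(BJ)/def2-SVP throughout, and the kind of energy is electronic. For this step a barrier of 30.8 kcal/mol in a conductor-like polarizable continuum model of acetonitrile stands beside one of 31.0 kcal/mol in the SMD (solvation model based on density) continuum model of acetonitrile: the change of model shifts the barrier by +0.2 kcal/mol. Looking at all 400 counted steps of this class, the median shift of the barrier is +0.3 kcal/mol; eight of ten lie between +0.1 kcal/mol and +0.4 kcal/mol; this step belongs to those counted and lies within that span. Where a further step of this class comes in, to get the barrier in the SMD model of acetonitrile, add 0.3 kcal/mol to the one in the conductor-like model of acetonitrile, the margin being 0.2 kcal/mol, the farthest that the span runs from its median; what the margin covers is the shift's spread among the counted steps, not a model's error; at 0.2 kcal/mol the margin is over half of the median's 0.3 kcal/mol: the rule says which way the barrier shifts rather than how far. Carried out on this step, the rule gives 30.8 kcal/mol plus 0.3 kcal/mol, that is 31.1 kcal/mol, while the SMD model of acetonitrile gives 31.0 kcal/mol, a distance of 0.1 kcal/mol, inside the margin; the barrier in the conductor-like model of acetonitrile, left as it is, lies 0.2 kcal/mol from the value computed in the SMD model of acetonitrile.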